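Let us start with the ring on the board, `O=[C:1]1[CH2:4][C:8](Cl)=[CH:2][C@H:7](c2ccccc2)[O:9]1`, and read off what sits where. It is a ring ester of six atoms: five carbons and the oxygen O9. The carbonyl carbon C1 has the ring oxygen O9 on one side and the methylene carbon C4 on the other. Next to C4 stands C8, which carries the chlorine and is double-bonded to C2. C2 holds one hydrogen and is bonded to C7. C7 carries the phenyl group and closes the ring back to O9. So the carbonyl unit has a methylene carbon on its carbon side and a phenyl-bearing carbon on its oxygen side.

Here is the whole change as drawn: `O=[C:1]1[CH2:4][C:8](Cl)=[CH:2][C@H:7](c2ccccc2)[O:9]1>>O=[C:1]=[O:9].Cl[C:8](=[CH2:4])/[CH:2]=[CH:7]/c1ccccc1`. As drawn, from left to right, this step is a retro-hetero-Diels-Alder loss of carbon dioxide from a 3,6-dihydro-2-pyranone to a diene.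

What must happen to the bonds can be read straight from the two sides. C4-C1 breaks, and C7-O9 breaks. C1 leaves with both its oxygens, and O9-C1 rises to a double bond. In the chain of four carbons that remains, C4-C8 rises to a double bond, C2-C7 rises to a double bond, and C8-C2 drops to a single bond. The chlorine stays on C8, and the phenyl group stays on C7.

Now, what would one expect from these structures alone? The forecaster reasoned that the electrons would move around the ring in a closed cycle. It concluded that the path would run in one stage through a single saddle. Turning to the sequence, the forecaster thought the phenyl group on C7 would delocalize the electron deficiency developing there. It argued that the benzylic C7-O9 bond would be the weaker of the two ring bonds to break. The forecaster expected the emerging allylic conjugation at C4 to give a weaker help. It concluded that C7-O9 would change before C4-C1. The forecaster expected a small change in electronic energy between the two ends of the path, and it judged that the transition state would be central. For the height, the forecaster pictured a transition state with two partly broken bonds. It thought the phenyl group and the chlorine on C8 would lower the barrier somewhat against an unsubstituted ring.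

With those expectations on the board, we can walk along the path from the reactant end. Energies are given in electronic energy at B3LYP-D3(BJ)/def2-SVP in the gas phase, unless something else is named, and a barrier is counted from the minimum at the reactant end of the path. By bond order is meant the Wiberg bond order in the IAO basis, by charge the IAO charge.

Our eyes stay on C4-C1 and C7-O9, the two ring bonds that must break. What do these two look like close to the start of the stretch in which the bonds change? 3% into the stretch of the path in which the bonds change, the electronic energy at B3LYP-D3(BJ)/def2-SVP in the gas phase stands at 11.8 kcal/mol above the minimum at the reactant end of the path; C4-C1 is 1.53 Å long (bond order 0.94), C7-O9 is 1.58 Å long (0.82).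

How many stages does our walk have? The blind forecast that the path would run in one stage holds: the path has a single stage.

Next we look at the same two bonds in the middle of that stretch. 50% into the stretch of the path in which the bonds change, the electronic energy at B3LYP-D3(BJ)/def2-SVP in the gas phase stands at 29.6 kcal/mol above the minimum at the reactant end of the path; C4-C1 is 1.67 Å long (bond order 0.74), C7-O9 is 2.20 Å long (0.28).

Where, then, is the crest? The transition state lies at 54% of the stretch of the path in which the bonds change. As for the place of the saddle, the blind forecast that the transition state would be central holds: judged by how far the bond changes have come, the transition state is central.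

And how high is that crest? The calculation gives a barrier in electronic energy above the minimum at the reactant end of the path at B3LYP-D3(BJ)/def2-SVP in the gas phase that comes to 29.6 kcal/mol. Beside it we set a barrier in electronic energy above the minimum at the reactant end of the path at ωB97M-V/def2-TZVP//B3LYP-D3(BJ)/def2-SVP in the gas phase that comes to 36.9 kcal/mol. The blind forecast of 35.0 kcal/mol for the barrier in electronic energy above the minimum at the reactant end of the path at B3LYP-D3(BJ)/def2-SVP in the gas phase was 5.4 kcal/mol too high.

Let us take up the sequence on the board. Do the two ring bonds change together, or one after the other? C7-O9 reaches half of its change at 37% of the stretch of the path in which the bonds change, and C4-C1 reaches half of its change at 67% of that stretch. C7-O9 is further along than C4-C1 at the transition state. The blind forecast that C7-O9 would change before C4-C1 along the path holds: along the path C4-C1 lags behind C7-O9.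

We walk on past the crest. What is left of the two ring bonds at the far edge of the stretch? 99% into the stretch of the path in which the bonds change, the electronic energy at B3LYP-D3(BJ)/def2-SVP in the gas phase stands at 11.5 kcal/mol above the minimum at the reactant end of the path; C4-C1 is 2.38 Å long (bond order 0.08), C7-O9 is 2.51 Å long (0.02). The point at 99% of that stretch is not the path's end: its energy stands 17.1 kcal/mol above the minimum at the product end of the path. Overall we have a reaction energy of -5.6 kcal/mol in electronic energy between the minima at the two ends of the path at B3LYP-D3(BJ)/def2-SVP in the gas phase.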